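The forecaster could see the drawn structures, the bonds that change, the level and the medium, and it saw no number of the calculation. The step as drawn is `Fc1cccc([C:6]#[N+:8][O-:1])c1.CO[C:2]#[CH:7]>>CO[c:2]1[c:6](-c2cccc(F)c2)[n:8][o:1][cH:7]1`. The step drawn here, read from left to right, is a 1,3-dipolar cycloaddition of a nitrile oxide to an alkyne. Partner A is `[O-:1][N+:8]#[C:6]c1cccc(F)c1`, which bears O1, C6 and N8, and partner B is `[CH:7]#[C:2]OC`, which bears C2 and C7. In partner A, C6 carries the aryl ring and is triply bonded to N8, which bears O1. N8 has a formal positive charge and O1 a formal negative charge. The fluorine stands meta to C6 on the ring. In partner B, C2 carries the methoxy group and is triply bonded to C7, which carries a hydrogen. In the product, C6-C2 and O1-C7 are new bonds, and a ring of five atoms closes through O1, N8, C6, C2 and C7.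

The forecaster reasoned that the lone pair of the methoxy group should make C7 the nucleophilic end of the alkyne. It reasoned that the electrophilic carbon of the dipole would prefer that end. The forecaster expected the drawn step to place C6 on the less nucleophilic carbon instead. It thought that the step should therefore be somewhat asymmetric and a bit slower than the alternative. It also thought that the aryl group on C6 should offer mild stabilization through conjugation with the dipole. The forecaster guessed a barrier from these points alone. It expected C6-C2 to be the more advanced of the two forming bonds, on the mistaken premise that attack on the methoxy-bearing carbon should build up a stabilized partial charge next to oxygen; such attack would instead put the charge on C7, which does not carry the methoxy group. The forecaster reasoned that O1-C7 should trail as the weaker bond formed from what it mistook for the softer terminus, though oxygen is the harder end of a nitrile oxide. It assumed that both forming bonds would still be long relative to their final values. It assumed too that the alkyne would be only modestly bent. The forecaster concluded that the transition state should be early.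

The calculation locates a saddle point with a single imaginary frequency of 435i cm-1. Across the carbon-carbon contact, the optimised structure has C6-C2 measuring 2.24 Å at the transition state. The forecast of 2.15 Å for C6-C2 was 0.09 Å too short, which counts as a hit. For comparison, the path ends with C6-C2 measuring 1.44 Å at the product end of the path. The other contact shows O1-C7 measuring 2.32 Å at the transition state. The forecast of 2.40 Å for O1-C7 was 0.08 Å too long, which counts as a hit. In the finished ring one finds O1-C7 measuring 1.35 Å at the product end of the path. Both contacts take part in the motion across the saddle point: of the stretching of the two forming bonds in the imaginary mode, C6-C2 makes up 66%, and of the stretching of the two forming bonds in the imaginary mode, O1-C7 makes up 34%.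

Bond orders come next. Bond orders are Wiberg bond orders in the IAO basis and charges are IAO charges, at B3LYP-D3(BJ)/def2-SVP. For bonds already present in the partners, the calculation assigns an N8-O1 bond order of 1.44 at the transition state, a C6-N8 bond order of 2.07 and a C2-C7 bond order of 2.49. For the forming bonds, the bond order of C6-C2 at the transition state, 0.26, and that of O1-C7, 0.21, are about the same. Expressed as progress, C6-C2 has made 22% of its change in bond order at the transition state, and O1-C7 has made 18% of its change in bond order. The two forming bonds have made 20% of their change in bond order on average. On the character of the transition state, the blind forecast that the transition state would be early holds: the transition state is early.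

At that point the two partners carry a net charge of 0.01 e on partner A at the transition state and a net charge of -0.01 e on partner B at the transition state. Among the frontier orbitals, the gap from the HOMO of partner B to the LUMO of partner A at B3LYP-D3(BJ)/def2-SVP, 4.8 eV, is smaller than the gap from the HOMO of partner A to the LUMO of partner B at B3LYP-D3(BJ)/def2-SVP, 8.0 eV.

Energies are the remaining question. What follows is enthalpy at ωB97M-V/def2-TZVP on geometries from B3LYP-D3(BJ)/def2-SVP in the gas phase, with each barrier counted from the complex of the two partners, wherever nothing else is named. The whole step comes with a reaction energy of -81.0 kcal/mol at ωB97M-V/def2-TZVP//B3LYP-D3(BJ)/def2-SVP in the gas phase, in enthalpy, between the minima at the two ends of the path. Bringing each partner to its shape at the saddle point has a price: the electronic distortion energy of partner B at B3LYP-D3(BJ)/def2-SVP in the gas phase, 8.1 kcal/mol, is smaller than that of partner A, 17.0 kcal/mol. Against this stands an electronic interaction energy of -13.9 kcal/mol between the two distorted partners at the transition state at B3LYP-D3(BJ)/def2-SVP in the gas phase. For the climb itself, one set of structures, the saddle point and the minima on both sides as optimised at B3LYP-D3(BJ)/def2-SVP, gives a barrier in enthalpy above the complex of the two partners in the gas phase of 16.7 kcal/mol at B3LYP-D3(BJ)/def2-SVP, 15.1 kcal/mol at B3LYP-D3(BJ)/6-31G(d), 17.7 kcal/mol at B3LYP-D3(BJ)/def2-TZVP, 16.6 kcal/mol at PBE0-D3(BJ)/def2-SVP and 19.4 kcal/mol at ωB97M-V/def2-TZVP. The blind forecast of 12.0 kcal/mol for the barrier in enthalpy above the complex of the two partners at ωB97M-V/def2-TZVP//B3LYP-D3(BJ)/def2-SVP in the gas phase was 7.4 kcal/mol too low.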